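`CO[C:9]1=[CH:3][C@@H:7](C)[O:4][C:6](=O)[CH2:1]1`

Notes to self. Two bonds have to break, C1-C6 and C7-O4, and no new bond joins atoms that started apart; every other change is one of bond order between atoms that are already bonded. The whole change, labelled: `CO[C:9]1=[CH:3][C@@H:7](C)[O:4][C:6](=O)[CH2:1]1>>CO[C:9](/[CH:3]=[CH:7]/C)=[CH2:1].O=[C:6]=[O:4]`.

The reactant is `COC1=C[C@@H](C)OC(=O)C1`. It holds a single ring of six atoms, five carbons and one oxygen, with one carbon-carbon double bond in the ring and a carbonyl group as part of it. Labelled, it is `CO[C:9]1=[CH:3][C@@H:7](C)[O:4][C:6](=O)[CH2:1]1`. Going round the ring: C9 carries the methoxy group and is double-bonded to C3, which carries one hydrogen. C3 is joined to C7, a stereocentre with a methyl group and one hydrogen. C7 is bonded to the ring oxygen O4, O4 to the carbonyl carbon C6, C6 to the methylene carbon C1, and C1 back to C9.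

The ring opens at two places and comes apart into two molecules. C6 departs with O4 and its carbonyl oxygen, and O4-C6 rises to a double bond: this unit is carbon dioxide, `O=C=O`. The other four ring carbons stay in one chain, where C1-C9 rises to a double bond, C9-C3 drops to a single bond and C3-C7 rises to a double bond. That chain is the diene `C=C(/C=C/C)OC`, labelled `CO[C:9](/[CH:3]=[CH:7]/C)=[CH2:1]`.

Where the groups end up: the methoxy group stays on C9, an inner carbon of the diene. C1 is now its terminal methylene. The methyl group stays on C7, at the other end of the chain, and C3 and C7 each keep their one hydrogen. C7 is no longer a stereocentre, and the double bond at C7 is drawn trans.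

53 reactions that we have computed ourselves make up a card of this reaction's class: each, as drawn, a retro-hetero-Diels-Alder loss of carbon dioxide from a 3,6-dihydro-2-pyranone to a diene, each with a path that joins its two ends; all of them are computed here along the path that forms the new stereogenic double bond in the (E) form, and start from a 3,6-dihydro-2-pyranone with groups at position 6 and on the double bond. A barrier counts from the minimum at the reactant end of the path; all energies are electronic, at ωB97M-V/def2-TZVP//B3LYP-D3(BJ)/def2-SVP in the gas phase. The card's barriers have a median of 40.6 kcal/mol; eight of ten lie between 36.3 kcal/mol and 50.2 kcal/mol. Tried on its own members, each left out in turn, the median of the others misses the calculated barrier by 4.9 kcal/mol on the mean; 21% of these estimates lie within two kcal/mol. The card's estimate for this reaction, made without it, comes to 40.7 kcal/mol. Its calculated barrier is 29.1 kcal/mol. That lies under the lower end of the span of the card's middle eight tenths. The estimate is 11.6 kcal/mol too high; this miss is larger than the card's mean error, 4.9 kcal/mol. At the saddle point, C1-C6: between 1.69 Å and 1.81 Å in eight of ten of the card's reactions, 1.74 Å by the card's estimate, 1.66 Å in the calculation; C7-O4: between 2.20 Å and 2.26 Å in eight of ten of the card's reactions, 2.24 Å by the card's estimate, 2.19 Å in the calculation. Judged by how far the bond changes have come, the transition state is central.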